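Student: Can you walk me through this reaction, bond by bond?

Tutor: Gladly. We begin at the reactant end of the path, with both molecules as drawn: `Cl[C:4]1=[CH:12][CH2:6][CH2:8][CH:7]=[CH:10]1.N#C/[CH:3]=[CH:5]/C#N>>Cl[c:4]1[cH:12][cH:6][cH:8][cH:7][cH:10]1.N#C[CH2:3][CH2:5]C#N`. As drawn, from left to right, this step is a transfer of two hydrogens from a dihydroarene to an alkene, drawn as one step.

Look at the ring. It has six carbons. C4 bears the chlorine and shares a double bond with C12, and C7 and C10 share the second double bond. C6 and C8 are the two saturated ring carbons, each a methylene carbon, and they are bonded to each other. C6 is also bonded to C12, and C8 to C7. H6 is bonded to C6 and H8 to C8, so the two hydrogens that move stand on neighbouring ring atoms.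

Now the alkene. C3 and C5 share a double bond, and each carries one cyano group. Compare the two sides of the arrow. Two bonds must break, H6-C6 and C8-H8, and two must form, H6-C3 and H8-C5. C3-C5 drops to a single bond, and on the right C3 and C5 each carry two hydrogens. The ring on the right is a chlorobenzene ring, with the chlorine still on C4 and one hydrogen on each of C6 and C8.

For the numbers along the way, energies are given in electronic energy at B3LYP-D3(BJ)/def2-SVP in the gas phase, unless something else is named, and a barrier is counted from the complex of the two partners. Also, by bond order is meant the Wiberg bond order in the IAO basis.

Keep your eye on H6-C3 and H8-C5, and on H6-C6 and C8-H8. 27% into the stretch of the path in which the bonds change, the electronic energy at B3LYP-D3(BJ)/def2-SVP in the gas phase stands at 20.8 kcal/mol above the complex of the two partners; H6-C3 is 1.74 Å long (bond order 0.11), H8-C5 is 1.79 Å long (0.10), H6-C6 is 1.12 Å long (0.81), C8-H8 is 1.12 Å long (0.82).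

How high does the energy stand at the saddle point? The calculation gives a 28.4 kcal/mol barrier in electronic energy above the complex of the two partners at B3LYP-D3(BJ)/def2-SVP in the gas phase. Beside it stands a 36.8 kcal/mol barrier in electronic energy above the complex of the two partners at ωB97M-V/def2-TZVP//B3LYP-D3(BJ)/def2-SVP in the gas phase.

Where along the path does the transition state lie? The transition state comes at 49% of the stretch of the path in which the bonds change.

Do H6-C6 and C8-H8 change together or one after the other? Along the path H6-C6 and C8-H8 change together.

And where is each of the new bonds, H6-C3 and H8-C5, half changed? H6-C3 is half changed at 52% of the stretch of the path in which the bonds change, and H8-C5 is half changed at 57% of that stretch.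

The path has a single stage.

Return now to the same four bonds, H6-C3, H8-C5, H6-C6 and C8-H8. 99% into the stretch of the path in which the bonds change, the electronic energy at B3LYP-D3(BJ)/def2-SVP in the gas phase stands at 17.7 kcal/mol below the complex of the two partners; H6-C3 is 1.09 Å long (bond order 0.86), H8-C5 is 1.09 Å long (0.87), H6-C6 is 1.86 Å long (0.05), C8-H8 is 1.90 Å long (0.05).

At 99% of that stretch the path is not yet at its end: the energy there lies 21.1 kcal/mol above the minimum at the product end of the path. The calculation finds a reaction energy in electronic energy between the minima at the two ends of the path at B3LYP-D3(BJ)/def2-SVP in the gas phase that comes to -38.8 kcal/mol.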